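`C[Si:4]Br.C[SiH3:8]`

Si4 carries a methyl group and a bromine atom and nothing else, and it has no hydrogen of its own. Si8 carries a methyl group and three hydrogens, and one of those three is H8. The step as drawn is `C[Si:4]Br.C[SiH3:8]>>C[Si@@H:4](Br)[SiH2:8]C`. In the product, Si4 bears its methyl group, its bromine atom, Si8 and the former H8, and Si8 keeps its methyl group and two hydrogens. Three bonds change: Si4-Si8 forms, Si4-H8 forms and Si8-H8 breaks. As drawn, from left to right, this step is an insertion of a silylene into the Si-H bond of a hydrosilane. The silylene in this step bears a hetero atom on its silicon.

How high is the saddle point between these two ends? Is that height one number at all, or does it depend on the kind of energy and on the place where the count begins? Barriers are counted from the separated molecules; unless something else is named they are given in electronic energy, in the gas phase, at ωB97M-V/def2-TZVP//B3LYP-D3(BJ)/def2-SVP. For this saddle point the calculation finds a 2.6 kcal/mol barrier in electronic energy above the separated molecules at ωB97M-V/def2-TZVP//B3LYP-D3(BJ)/def2-SVP in the gas phase.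

What becomes of that figure once the vibrations of the molecules enter? Zero-point energy is the vibrational energy that the nuclei of a molecule retain at the absolute zero of temperature. With that term included, the step shows a 3.8 kcal/mol barrier in electronic energy with zero-point energy above the separated molecules at ωB97M-V/def2-TZVP//B3LYP-D3(BJ)/def2-SVP in the gas phase.

What does enthalpy make of it? Next in the series comes a 3.1 kcal/mol barrier in enthalpy above the separated molecules at ωB97M-V/def2-TZVP//B3LYP-D3(BJ)/def2-SVP in the gas phase.

And free energy? In its harmonic form the same saddle point stands at a 14.9 kcal/mol barrier in free energy (harmonic, 1 atm) above the separated molecules at ωB97M-V/def2-TZVP//B3LYP-D3(BJ)/def2-SVP in the gas phase. With the treatment of the low modes changed, the step has a 15.3 kcal/mol barrier in free energy (low modes after Grimme, 1 atm) above the separated molecules at ωB97M-V/def2-TZVP//B3LYP-D3(BJ)/def2-SVP in the gas phase.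

Does the standard state matter as well? For the harmonic treatment, the change of standard state brings a 13.1 kcal/mol barrier in free energy (harmonic, 1 M) above the separated molecules at ωB97M-V/def2-TZVP//B3LYP-D3(BJ)/def2-SVP in the gas phase. For the Grimme treatment, the same change brings a 13.4 kcal/mol barrier in free energy (low modes after Grimme, 1 M) above the separated molecules at ωB97M-V/def2-TZVP//B3LYP-D3(BJ)/def2-SVP in the gas phase.

Where else can the count begin? The two partners can meet in a complex, and that minimum stands at the reactant end of the path. The climb from it comes out as an 8.3 kcal/mol barrier in electronic energy above the complex of the two partners at ωB97M-V/def2-TZVP//B3LYP-D3(BJ)/def2-SVP in the gas phase. In free energy the same zero brings an 8.9 kcal/mol barrier in free energy (low modes after Grimme, 1 M) above the complex of the two partners at ωB97M-V/def2-TZVP//B3LYP-D3(BJ)/def2-SVP in the gas phase. How far apart do the two zeros lie? Counted from the complex of the two partners the barrier in electronic energy at B3LYP-D3(BJ)/def2-SVP in the gas phase is 8.0 kcal/mol higher than counted from the separated molecules. Keep basis-set superposition in mind: with a double-zeta basis, partners that sit close use each other's basis functions, so the complex and the saddle point both come out a few kcal/mol too low relative to the separated molecules.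

Where does the step lead once the saddle point is passed? The path ends at the product, with Si4 bonded to both Si8 and the former H8. The calculation finds a reaction energy of -37.1 kcal/mol in electronic energy between the minima at the two ends of the path at ωB97M-V/def2-TZVP//B3LYP-D3(BJ)/def2-SVP in the gas phase. It also shows a reaction energy of -36.1 kcal/mol in electronic energy between the minima at the two ends of the path at B3LYP-D3(BJ)/def2-SVP in the gas phase.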